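`Cc1ccc([N:5]([C:7](C)=[O:8])[SiH3:2])cc1`

On the left, N5 carries three groups: a silyl group built on Si2, an acetyl group and a para-tolyl ring, as in `Cc1ccc([N:5]([C:7](C)=[O:8])[SiH3:2])cc1`. On the right stands `Cc1ccc(/[N:5]=[C:7](\C)[O:8][SiH3:2])cc1`. As drawn, from left to right, this step is a 1,3-shift of a silyl group from nitrogen to oxygen. The left-hand molecule is an amide. C7 is the carbonyl carbon of the acetyl group, with a double bond to O8, a single bond to N5 and a methyl group as its third partner. N5 bears no hydrogen; its three neighbours are Si2, C7 and a ring carbon of the para-tolyl group. Si2 carries three hydrogens, and N5 is its one neighbour among the heavier atoms. The right-hand molecule is a silyl imidate, an isomer of the amide. O8 now has two neighbours, C7 and Si2, and N5 has two, C7 and the ring carbon. The new bond is Si2-O8, and Si2-N5 is lost. N5-C7 rises to a double bond, and C7-O8 drops to a single bond. The product is drawn as one geometric isomer at that double bond, with the para-tolyl ring on the same side as the methyl group on C7. The comparison is of electronic energies in the gas phase; by reaction energy is meant the difference between the reactant and the product, each at its lowest located minimum; both levels are run on one set of geometries, from B3LYP-D3(BJ)/def2-SVP. At B3LYP/def2-SVP this step's reaction energy is 1.4 kcal/mol; at B3LYP-D3(BJ)/def2-SVP it is 3.4 kcal/mol; that is a shift of +2.0 kcal/mol. Among the 198 steps counted for this class, the median shift is +1.9 kcal/mol and eight of ten fall between +1.0 kcal/mol and +3.6 kcal/mol; among those counted, this step lies inside that span. With a further step of this class in hand, the reaction energy at B3LYP-D3(BJ)/def2-SVP is estimated as the one at B3LYP/def2-SVP plus 1.9 kcal/mol; the margin is 1.7 kcal/mol, as far as that span reaches from the median; what the margin covers is the shift's spread among the counted steps, not the error of either level. Applied to this step, the rule turns 1.4 kcal/mol into 3.3 kcal/mol (plus 1.9 kcal/mol), where B3LYP-D3(BJ)/def2-SVP gives 3.4 kcal/mol; 0.1 kcal/mol apart, inside the margin.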